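`O=C(C(F)(F)F)[C@H:6]1[CH:3]=[CH:2][CH2:1][C:7](=O)[O:9]1`

C6 of the six-membered ring carries one hydrogen and a ketone carbonyl with a trifluoromethyl group on it, and it is bonded to the ring oxygen O9 and to the alkene carbon C3; the other neighbour of O9 is C7, the ring carbonyl carbon, which is joined to the methylene carbon C1: `O=C(C(F)(F)F)[C@H:6]1[CH:3]=[CH:2][CH2:1][C:7](=O)[O:9]1>>O=[C:7]=[O:9].O=C(C(F)(F)F)/[CH:6]=[CH:3]\[CH:2]=[CH2:1]`. The step drawn here, read from left to right, is a retro-hetero-Diels-Alder loss of carbon dioxide from a 3,6-dihydro-2-pyranone to a diene. The starting material is a ring ester with one ring double bond, between C2 and C3, and one stereocentre, at C6. Two ring bonds break, C1-C7 and C6-O9, and they flank the O9-C7 link. C7 leaves with O9 and its carbonyl oxygen as carbon dioxide, and O9-C7 rises to a double bond. C1, C2, C3 and C6 make up the four-carbon chain of the diene, with C1 as its methylene end and C6 as the end bearing the ketone. In that chain, C1-C2 rises to a double bond, C3-C6 rises to a double bond, and C2-C3 drops to a single bond. C6 is a double-bond carbon in the diene, and the stereocentre is gone. One level serves throughout, B3LYP-D3(BJ)/def2-SVP, and the energies are electronic; nothing was optimised in a solvent model: the gas-phase geometries are kept, and the energy in such a model is computed on them as they are; each barrier stands above the reactant at its lowest located minimum. The barrier of this step is 40.4 kcal/mol in a conductor-like polarizable continuum model of acetonitrile, 40.7 kcal/mol in the SMD (solvation model based on density) continuum model of acetonitrile, a shift of +0.3 kcal/mol with the change of model. Looking at all 493 counted steps of this class, a median shift of +0.7 kcal/mol is found, and a span of +0.3 kcal/mol to +1.1 kcal/mol for eight of ten; this step belongs to those counted and lies at the lower edge of that span. When a further step of the class is taken up, add 0.7 kcal/mol to the value in the conductor-like model of acetonitrile, and the result estimates that step's barrier in the SMD model of acetonitrile, plus or minus 0.4 kcal/mol, the span's greatest distance from the median; what the margin covers is the shift's spread among the counted steps, not a model's error; more than half of the median shift is margin here (0.4 kcal/mol of 0.7 kcal/mol): the direction carries to a further step, the size much less so. Worked through for this step, 40.4 kcal/mol plus 0.7 kcal/mol equals 41.1 kcal/mol, while the SMD model of acetonitrile gives 40.7 kcal/mol; the two lie 0.4 kcal/mol apart, inside the margin; the barrier in the conductor-like model of acetonitrile, left as it is, lies 0.3 kcal/mol from the value computed in the SMD model of acetonitrile: nearer than the rule's estimate. On the same geometries the more reliable ωB97M-V/def2-TZVP puts this step's gas-phase barrier 8.1 kcal/mol higher than B3LYP-D3(BJ)/def2-SVP does.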